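The forecaster could see the two drawn structures, the list of bonds that change, and the method to be used. It could see no energy, no distance and no bond order from the calculation.

What do the structures show? The reactant is `CC(C)C[C:3](=O)[O:6][C-:5]=[NH2+:2]`. In it the acyl carbon C3 hangs on O6, O6 is joined to C5, and C5 is drawn with a negative formal charge beside N2, which is drawn with a positive one. The product is `CC(C)C[C:3](=O)[C:5](=[O:6])[NH2:2]`. To get from one to the other, C5-C3 forms and C3-O6 breaks. The three atoms C3, C5 and O6 make up a ring of three at the saddle point, and the isobutyl chain on C3 stays as it is.

How did the forecast run? The forecaster pictured the lone pair on C5 attacking the acyl carbon C3 as an addition to a carbonyl group within one molecule. The forecaster reasoned that the amino group would tame C5 somewhat and would steady the charge separation of the reactant, so that the barrier should be moderate and not negligible. The forecaster judged the neutral product to lie well below the reactant, so the transition state should come early. From that it expected C3-O6 to be stretched only a little beyond its ester value, and it expected C5-C3 to be still long.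

What does the saddle point look like? For the new bond the calculation gives C5-C3 measuring 1.79 Å at the transition state, against C5-C3 measuring 1.55 Å at the product end of the path. On this distance: the blind forecast of 1.95 Å for C5-C3 at the transition state is 0.16 Å longer than the calculated value.

The bond that is given up comes next. The calculation gives C3-O6 measuring 1.39 Å at the reactant end of the path and C3-O6 measuring 1.61 Å at the transition state. On this distance: the forecast of 1.62 Å for C3-O6 is 0.01 Å longer than the calculated value and counts as a hit.

How high is the climb? A convention is needed for that: energies are given in electronic energy at ωB97M-V/def2-TZVP//B3LYP-D3(BJ)/def2-SVP in the gas phase, unless something else is named, and a barrier is counted from the minimum at the reactant end of the path. The calculation gives a barrier in electronic energy above the minimum at the reactant end of the path at ωB97M-V/def2-TZVP//B3LYP-D3(BJ)/def2-SVP in the gas phase that comes to 20.9 kcal/mol. On the height: the blind forecast of 18.0 kcal/mol for the barrier in electronic energy above the minimum at the reactant end of the path at ωB97M-V/def2-TZVP//B3LYP-D3(BJ)/def2-SVP in the gas phase lies 2.9 kcal/mol under the calculated value. For the whole step the calculation gives a -36.4 kcal/mol reaction energy in electronic energy between the minima at the two ends of the path at ωB97M-V/def2-TZVP//B3LYP-D3(BJ)/def2-SVP in the gas phase, and the path has a single stage.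

Where on the path does the saddle point stand? Bond orders answer that, and charges are IAO charges and bond orders are Wiberg bond orders in the IAO basis, at B3LYP-D3(BJ)/def2-SVP. The calculation finds a bond order of 0.49 for C5-C3 at the transition state and a bond order of 0.57 for C3-O6. Counted as progress, C5-C3 has made 54% of its change in bond order, and C3-O6 has made 43% of its change in bond order. As a mean, on average the two forming and breaking bonds stand at 49% of their change in bond order. On the position: the blind forecast that the transition state would be early does not hold: this is a central transition state.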